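Start at the reactant end of the path, where each bond is still as drawn on the left of the arrow: `[CH2:6]=[N+:1]=[N-:8].CS(=O)(=O)[C:3]#[N:4]>>CS(=O)(=O)[C:3]1=[N:4][N:8]=[N:1][CH2:6]1`.

One molecule is diazomethane, a chain of three heavy atoms: C6, N1, N8. C6 is a methylene end with two hydrogens and a double bond to N1. N1 is the central atom and carries the formal plus charge. N8 is the terminal atom, bonded to N1 alone, and carries the formal minus charge. The other molecule is methanesulfonyl cyanide. Its C3 and N4 are joined by a triple bond, and N4 is terminal, with nothing else on it. C3 bears the sulfur of a methylsulfonyl group; that sulfur holds two oxygens and a methyl group.

The step drawn here, read from left to right, is a 1,3-dipolar cycloaddition of a diazo compound to a nitrile.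

Now read the labels across the arrow. C6-C3 forms, joining the methylene end to the nitrile carbon. N8-N4 forms, joining the terminal nitrogen of the diazo unit to the nitrile nitrogen. That makes two new bonds, and the drawing has none that breaks outright. C6-N1 drops to a single bond. C3-N4 drops to a double bond. N1-N8 stands as a double bond in both drawings, so the drawn structures alone show no change there. The formal charges on N1 and N8 are gone on the right.

The product is a five-membered ring of two carbons and three nitrogens, with the nitrogens in a row: C3, N4, N8, N1, C6. C6 is now a ring methylene, still with its two hydrogens, bonded to N1 and C3. C3 keeps the methylsulfonyl group, and its ring neighbours are C6 and N4.

At the saddle point the reacting atoms form a ring of five atoms: C6, N1, N8, N4, C3. Look at what stands on the atoms of the two new bonds. C6 carries two hydrogens, C3 carries the methylsulfonyl group, and N8 and N4 carry no group at all.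

At B3LYP-D3(BJ)/def2-SVP in the gas phase: electronic energies, counted from the complex of the two partners; a bond's progress is the share made of its change in Wiberg bond order between the path's two ends. The step has a barrier of 6.0 kcal/mol and a reaction energy of -16.3 kcal/mol. The saddle point in numbers: C6-C3 1.98 Å (bond order 0.42) and N8-N4 2.62 Å (bond order 0.17). At the saddle point the two forming bonds have come 28% of their way on the mean; its class, 53 steps computed alike, has a median of 33%, with eight of ten from 28% to 37%: this step lies at the lower edge of that span, within a point of its end. These steps split at their median reaction energy, -10.0 kcal/mol: the more downhill half has its saddle points at a median of 31%, the other half at 36%: in this class the bonds have come less far at the saddle points of the more downhill steps; this step is of the more downhill half. Its class beside two others computed alike, in the order of their median reaction energies; each gives that median and the median of how far the bonds have come at the saddle points: a 1,3-dipolar cycloaddition of a nitrile imine to a carbonyl group, 54 steps: -42.9 kcal/mol, 26%; a 1,3-dipolar cycloaddition of a diazo compound to an alkene, 675 steps: -23.3 kcal/mol, 34%; this step's class, 53 steps: -10.0 kcal/mol, 33%. In 55 of every 100 steps of this step's class the bond that stands in C6-C3's place is further along at the saddle point than the one in N8-N4's, in 0 the other way round; in 45 the two are level or no call can be made; in this step C6-C3 is the further along. A next step of this step's class has 5 points to allow for around the class's median: eight of ten or more of its steps keep within that; less far the more downhill that next step is. At the more reliable ωB97M-V/def2-TZVP the median reaction energy for the 1,3-dipolar cycloaddition of a diazo compound to an alkene would be about -31 kcal/mol in place of -23.3 kcal/mol.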